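Take the reaction as drawn, `O=[C:8]=[CH:1]Cl.COc1ccccc1[CH:6]=[O:5]>>COc1ccccc1[C@H:6]1[C@@H:1](Cl)[C:8](=O)[O:5]1`, and start with what sits on the reacting atoms. On the left you have the ketene `O=[C:8]=[CH:1]Cl`. C8 is its central carbon, with one double bond to the terminal oxygen and another to C1. What does C1 carry? One hydrogen and one chlorine atom. Now the partner, `COc1ccccc1[CH:6]=[O:5]`. C6 is its aldehyde carbon: O5 is double-bonded to it, one hydrogen sits on it, and a benzene ring is its third neighbour. Where is the methoxy group? It stands on the ring carbon next to the one that bears C6.

Now read the right-hand side, and notice who has joined whom. The chlorine-bearing C1 is bonded to the aldehyde carbon C6, and the central ketene carbon C8 is bonded to the aldehyde oxygen O5. So C1-C6 forms and C8-O5 forms. What becomes of the old double bonds? C1-C8 drops to a single bond, and C6-O5 drops to a single bond. The terminal oxygen stays double-bonded to C8. Walk round the new ring of the product and you meet O5, C8, C1 and C6. That makes a four-membered ring, a lactone with its carbonyl group inside the ring. C1 now carries four different groups, as does C6, and the drawing fixes the configuration at each. The chlorine atom and the methoxy group stay where they were, and neither takes part in a bond change.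

How high is the barrier to all this?

Energies are electronic, at B3LYP-D3(BJ)/def2-SVP; the barrier is counted from the complex of the two partners; each number in a solvent rests on single points at the gas-phase geometries and is set against the gas phase; 0.5 kcal/mol or less counts as about the same. The calculation gives a barrier of 17.7 kcal/mol in the gas phase. The saddle point in question lies on the path from the complex of the two partners to the lactone. With the conductor-like model, acetonitrile lowers the barrier by 3.1 kcal/mol; toluene lowers it by 1.5 kcal/mol. With SMD, acetonitrile lowers the barrier by 3.7 kcal/mol; toluene lowers it by 1.8 kcal/mol. The two continuum models part most for acetonitrile: SMD gives a barrier 0.6 kcal/mol lower than the conductor-like model. By charge is meant the IAO charge. The labelled atoms are, as drawn, the two ketene carbons C1 and C8, the aldehyde carbon C6 and the aldehyde oxygen O5: C1-C6 and C8-O5 form, and C1-C8 and C6-O5 each drop to a single bond. At the transition state the labelled atoms bear 0.12 e less charge, signs aside, than at the reactant end of the path. Of every 100 steps computed alike whose labelled atoms bear over 0.10 e less charge, signs aside, at the transition state, acetonitrile in the conductor-like model lowers the barrier in 30, leaves it about the same in 35 and raises it in 35: this step is one of the 30 with the lower barrier; in SMD acetonitrile lowers this step's barrier.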